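The azide `C[N:5]=[N+:2]=[N-:1]` carries a methyl group on N5 and nothing on the terminal nitrogen N1, with N2 between them. The alkene `CN(C)C(=O)[CH:7]=[CH2:8]` carries the dimethylamide group on C7, joined through its carbonyl carbon, while C8 is a bare methylene end. Either end of the azide can meet either end of the double bond, and a five-membered ring closes in both cases. On the substituted carbon at substituted nitrogen path, N5-C7 and N1-C8 form, and the amide-bearing C7 ends up bonded to the methyl-bearing N5: `C[N:5]=[N+:2]=[N-:1].CN(C)C(=O)[CH:7]=[CH2:8]>>CN(C)C(=O)[C@@H:7]1[N:5](C)[N:2]=[N:1][CH2:8]1`. On the substituted carbon at terminal nitrogen path, N5-C8 and N1-C7 form, and C7 ends up bonded to the bare N1: `C[N:5]=[N+:2]=[N-:1].CN(C)C(=O)[CH:7]=[CH2:8]>>CN(C)C(=O)[C@@H:7]1[N:1]=[N:2][N:5](C)[CH2:8]1`. In both products C7-C8 and N2-N5 have dropped to single bonds.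

From the structures, the forecaster mistakenly reasoned that the filled orbital of the azide would be concentrated on N1, though its larger coefficient is in fact on the substituted nitrogen N5. The forecaster reasoned that the empty orbital of the alkene would have its larger coefficient on C8. On that mistaken picture of the azide, joining N1 to C8 and N5 to C7 should bring the two large coefficients together, while the opposite pairing should keep them apart. The forecaster expected that the substituted carbon at substituted nitrogen path would have the lower barrier. The forecaster judged that the dimethylamide group would polarize the alkene only moderately, and it expected that the gap between the two barriers would be moderate too.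

Unless something else is named, barriers are counted from the separated molecules and given in electronic energy, in the gas phase, at ωB97M-V/def2-TZVP//B3LYP-D3(BJ)/def2-SVP. The blind forecast that the substituted carbon at substituted nitrogen path would have the lower barrier does not hold: the barrier in electronic energy above the separated molecules at ωB97M-V/def2-TZVP//B3LYP-D3(BJ)/def2-SVP in the gas phase on the substituted carbon at substituted nitrogen path, 15.4 kcal/mol, is higher than that on the substituted carbon at terminal nitrogen path, 13.2 kcal/mol. On the size of the difference, the blind forecast of 1.5 kcal/mol for the gap by which the substituted carbon at substituted nitrogen path would lie below the other, both barriers taken in electronic energy above the separated molecules at ωB97M-V/def2-TZVP//B3LYP-D3(BJ)/def2-SVP in the gas phase, came out 3.7 kcal/mol too large.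

Each path can now be followed to its saddle point. In both transition states the reacting atoms form a ring of five atoms, and the carbonyl group on C7 stands s-cis. Turning to the two forming bonds in each structure, N5-C7 at the transition state of the substituted carbon at substituted nitrogen path, 2.18 Å, is longer than N1-C8, 2.03 Å. With the pairing of the ends reversed, N5-C8 at the transition state of the substituted carbon at terminal nitrogen path, 2.04 Å, is shorter than N1-C7, 2.27 Å.

Comparing the two saddle points in energy, the substituted carbon at terminal nitrogen path is favoured over the substituted carbon at substituted nitrogen path, of the paths computed. The barrier in electronic energy above the separated molecules at ωB97M-V/def2-TZVP//B3LYP-D3(BJ)/def2-SVP in the gas phase of the substituted carbon at substituted nitrogen path lies 2.2 kcal/mol above that of the substituted carbon at terminal nitrogen path.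

What sets the two transition states apart can be looked for in their electron distribution. The charges are IAO charges and the bond orders are of Wiberg's kind, in the IAO basis, at B3LYP-D3(BJ)/def2-SVP. The transition state is early in both paths. Beginning at the methyl-bearing nitrogen, the charge on N5 at the transition state of the substituted carbon at substituted nitrogen path, -0.20 e, is more negative than that at the transition state of the substituted carbon at terminal nitrogen path, -0.17 e. At the terminal nitrogen, the charge on N1 at the transition state of the substituted carbon at terminal nitrogen path, -0.16 e, and that at the transition state of the substituted carbon at substituted nitrogen path, -0.15 e, are about the same. The alkene carbons of the substituted carbon at substituted nitrogen structure carry -0.17 e on C7 at the transition state of the substituted carbon at substituted nitrogen path and -0.25 e on C8. In the structure of the other path, the same two carbons carry -0.23 e on C7 at the transition state of the substituted carbon at terminal nitrogen path and -0.21 e on C8.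

Beyond the saddle points lie the two ring products, where the reaction energy in electronic energy between the separate, relaxed molecules of the two sides at ωB97M-V/def2-TZVP//B3LYP-D3(BJ)/def2-SVP in the gas phase on the substituted carbon at substituted nitrogen path, -30.6 kcal/mol, is higher than that on the substituted carbon at terminal nitrogen path, -33.2 kcal/mol. A second pair of barriers comes from the geometry optimisations themselves: the barrier in electronic energy above the separated molecules at B3LYP-D3(BJ)/def2-SVP in the gas phase on the substituted carbon at substituted nitrogen path, 9.8 kcal/mol, is higher than that on the substituted carbon at terminal nitrogen path, 8.0 kcal/mol.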